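`O=C(c1cccc([C:6]#[N+:3][S-:2])c1)C(F)(F)F.C[CH:8]=[CH2:7]`

Student: What happens to this ring closure when the methoxymethyl group on the benzene ring is swapped for a trifluoroacetyl group?

Tutor: Let us begin with what stays the same. In both reactions the same reacting chain meets propene: C6 is triple-bonded to N3, N3 carries S2, and propene brings its methylene end C7 and its methyl-bearing carbon C8. Written out with labels, the trifluoroacetyl reaction is `O=C(c1cccc([C:6]#[N+:3][S-:2])c1)C(F)(F)F.C[CH:8]=[CH2:7]>>C[C@H:8]1[S:2][N:3]=[C:6](c2cccc(C(=O)C(F)(F)F)c2)[CH2:7]1`. Two bonds form, C6-C7 and S2-C8, while N3-C6 drops to a double bond and C7-C8 drops to a single bond. Each product holds a five-membered ring.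

Now the change. The reactant with the trifluoroacetyl group is `O=C(c1cccc([C:6]#[N+:3][S-:2])c1)C(F)(F)F`, and the one with the methoxymethyl group is `COCc1cccc([C:6]#[N+:3][S-:2])c1`. The varied group stands meta to the ring carbon that carries C6. It sits on no reacting atom and on no atom next to one. That leaves three questions. Does a change this far out reach the barrier? Does it reach the two new bonds at the transition state? Does it reach the energy at the end of the step?

For the energies in this answer, barriers are counted from the separated molecules; unless something else is named they are given in electronic energy, in the gas phase, at ωB97M-V/def2-TZVP//B3LYP-D3(BJ)/def2-SVP. In the calculation, from the methoxymethyl member to the trifluoroacetyl member the barrier in electronic energy above the separated molecules at ωB97M-V/def2-TZVP//B3LYP-D3(BJ)/def2-SVP in the gas phase goes down by 1.3 kcal/mol, from 9.6 kcal/mol to 8.3 kcal/mol.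

Next, look at each member's transition state. For the bonds and atoms there, the charges are IAO charges and the bond orders are of Wiberg's kind, in the IAO basis, at B3LYP-D3(BJ)/def2-SVP. Where on the path does each saddle point lie? The transition state is early in both members.

The benzene ring is attached at C6. The bond to ask about is C6-C7, and then S2-C8 at the other end of the chain. How long is each of them in the two members, and what charge sits on C6, S2, C7 and C8? The two members are about the same in the C6-C7 distance, the S2-C8 distance, the charge on C6, the charge on S2, the charge on C7 and the charge on C8, all at the transition state.

Then the end of the step. Both reactions close the same ring, and the varied group comes through unchanged. As computed, the reaction energy in electronic energy between the separate, relaxed molecules of the two sides at ωB97M-V/def2-TZVP//B3LYP-D3(BJ)/def2-SVP in the gas phase for the methoxymethyl member, -52.7 kcal/mol, is higher than that for the trifluoroacetyl member, -55.3 kcal/mol.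

One more view of the two barriers remains. In the calculation with the method that optimised the geometries, the barrier in electronic energy above the separated molecules at B3LYP-D3(BJ)/def2-SVP in the gas phase for the trifluoroacetyl member, 3.6 kcal/mol, is lower than that for the methoxymethyl member, 5.0 kcal/mol.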